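Two bonds have to break in `FC(F)(F)[C:2]1=[C:3](c2ccccn2)[CH2:7][N:5]=[N:8][CH2:6]1>>FC(F)(F)[C:2]([C:3](c1ccccn1)=[CH2:7])=[CH2:6].[N:5]#[N:8]`: C7-N5 and C6-N8. Nothing has to be made between atoms that stand apart in the reactant; what is made is bond order along bonds already drawn. C7-C3 rises to a double bond, C2-C6 rises to a double bond and N8-N5 rises to a triple bond, while C3-C2 drops to a single bond.

The reactant `FC(F)(F)[C:2]1=[C:3](c2ccccn2)[CH2:7][N:5]=[N:8][CH2:6]1` shows where these bonds lie. Its ring runs C2, C3, C7, N5, N8, C6 and back to C2, six atoms in all. One ring double bond joins C2 and C3, and the other joins N5 and N8. The trifluoromethyl group stands on C2. C3 carries a pyridine ring, attached through the carbon next to the pyridine nitrogen. C7 and C6 are methylene carbons, and each links a ring carbon to a nitrogen: C7 connects C3 to N5, and C6 connects C2 to N8. The two bonds that break are therefore distinct as drawn, with C7-N5 on the pyridine side of the ring and C6-N8 on the trifluoromethyl side.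

One molecule gives two in this single step. N5 and N8 leave as `N#N`. The four carbons C7, C3, C2 and C6 stay behind as the open chain of the diene `FC(F)(F)[C:2]([C:3](c1ccccn1)=[CH2:7])=[CH2:6]`, with a double bond at each end and a single bond in the middle. The trifluoromethyl group stays on C2 and the pyridine ring stays on C3. Each methylene end keeps its two hydrogens, so no hydrogen changes place. How high is the barrier to this step?

Energies are electronic, at B3LYP-D3(BJ)/def2-SVP; the barrier is counted from the minimum at the reactant end of the path; each number in a solvent rests on single points at the gas-phase geometries and is set against the gas phase; 0.5 kcal/mol or less counts as about the same. The calculation arrives at a barrier of 10.4 kcal/mol in the gas phase. With the conductor-like model, acetonitrile raises the barrier by 1.7 kcal/mol; toluene raises it by 1.0 kcal/mol. With SMD, acetonitrile raises the barrier by 2.6 kcal/mol; toluene raises it by 1.6 kcal/mol. For acetonitrile SMD leaves the barrier 0.9 kcal/mol above the conductor-like model's, the larger of the two gaps between the models. By charge is meant the IAO charge. The labelled atoms are the carbons C2, C3, C6 and C7 and the nitrogens N5 and N8 of the reactant's ring; at them C7-N5 and C6-N8 break, C7-C3 and C2-C6 rise to double bonds, N8-N5 rises to a triple bond and C3-C2 drops to a single bond. The labelled atoms bear about as much charge, whatever its sign, at the transition state as at the reactant end of the path. Of every 100 steps computed alike whose labelled atoms bear about as much charge, signs aside, at the transition state, acetonitrile in the conductor-like model lowers the barrier in 46, leaves it about the same in 36 and raises it in 18: this step is one of the 18 with the higher barrier; in SMD acetonitrile raises this step's barrier.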